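`C/[C:9](O)=[C:6](/O)[CH:3](C)O.[CH2:1]=[CH2:8]`

Hydroxyl groups sit on all three reacting carbons of the triol, C9, C6 and C3, which lie in a row along its chain of five carbons. A methyl group sits on C9 and another on C3, and C3 also bears the hydrogen H3, while C6 carries its hydroxyl group and nothing else beyond its two chain neighbours. The double bond of this molecule is C6-C9. The partner is ethene, whose carbons C1 and C8 are two methylene ends with no other group on them. Drawn from left to right, the step is `C/[C:9](O)=[C:6](/O)[CH:3](C)O.[CH2:1]=[CH2:8]>>C[C:9](O)([CH2:8][CH3:1])/[C:6](O)=[C:3](/C)O`. In this step, as in every member of its class, a carbon-carbon bond forms, a carbon-hydrogen bond forms, a carbon-hydrogen bond breaks, a carbon-carbon single bond becomes a double bond and two carbon-carbon double bonds become single bonds; the members are steps that start from two molecules, all from a public data set and recomputed here. Of a structure only the changing bonds, and which of them have an atom in common, decide on membership; 10 non-hydrogen atoms is the largest member's size.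

Which bonds change between these named atoms? On the side of the migrating atom, C3-H3 breaks and C1-H3 forms, which hands H3 from the triol to one end of ethene. On the carbon side, C8-C9 forms and joins the other end of ethene to the carbon that bears the methyl and hydroxyl groups at the far end of the triol's double bond. C8-C1 drops to a single bond, and C6-C9 drops to a single bond as well, while C3-C6 rises to a double bond. At the saddle point the reacting atoms form a ring of six atoms: H3, C3, C6, C9, C8 and C1.

What is new in the product? C9 now has no hydrogen and no double bond: beside C6, its methyl group and its hydroxyl group it holds an ethyl group, made of C8 and C1, and the former H3 sits on C1 in the methyl end of that group. The new double bond joins C3 and C6, and each of its carbons bears a hydroxyl group.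

Electronic energies in the gas phase, barriers from the separated molecules; both levels on geometries from B3LYP-D3(BJ)/def2-SVP. At B3LYP-D3(BJ)/def2-SVP this step's barrier is 30.0 kcal/mol, at ωB97M-V/def2-TZVP 39.7 kcal/mol: a move by +9.7 kcal/mol. Of its class 41 steps are computed alike: for them that move has a median of +8.4 kcal/mol, and eight of ten lie between +7.5 kcal/mol and +10.1 kcal/mol: this step lies inside that span. For a next step of this class computed alike, add the class's median to its barrier at B3LYP-D3(BJ)/def2-SVP and allow 1.7 kcal/mol either way for the barrier at ωB97M-V/def2-TZVP: in the class itself that held for eight of ten or more of the steps. This step's own barriers, 30.0 kcal/mol at B3LYP-D3(BJ)/def2-SVP and 39.7 kcal/mol at ωB97M-V/def2-TZVP, differ by 9.7 kcal/mol; adding the median gives 38.4 kcal/mol and leaves 1.3 kcal/mol: within the allowance. This step belongs to the 41 steps counted.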